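The forecaster could see the structures and the list of bonds that change, and it could see no number of the calculation. The reaction as drawn is `C=[C:1](C)[O:5]C.N=[CH2:9]>>[H]/N=[CH:9]/[O:5]C.C=[CH:1]C`. Partner A is `[CH2:9]=N`, which bears H9 and C9, and partner B is `C=[C:1](C)[O:5]C`, which bears C1 and O5. The drawing alone settles what has to happen. The methoxy group is bonded to C1 of partner B, and C9 of partner A carries H9. H9-C1 and O5-C9 form, and H9-C9 and O5-C1 break, so two bonds are made and two are lost in this step. The reacting atoms C1, O5, C9 and H9 make up a ring of four atoms at the transition state. The methoxy group and H9 thus trade places between C1 and C9.

The forecaster pictured a concerted exchange with both groups moving in one motion. It reasoned that the small ring and the awkward crossing of the two orbital arrays would weigh on the barrier. The forecaster thought that H9 would have to shift formally as a hydride and that this uncomfortable polarity would add to the barrier. It expected a symmetric transition state because the bonds being exchanged would be of the same types on both sides. The forecaster concluded that the saddle point would be central. It guessed one figure for the barrier and one stretched length for each of the two carbon-oxygen bonds.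

Before any energy, the separated partners offer their frontier orbitals for comparison. Partner A has the HOMO of partner A at -7.3 eV at B3LYP-D3(BJ)/def2-SVP and the LUMO of partner A at -0.4 eV at B3LYP-D3(BJ)/def2-SVP. Partner B has the HOMO of partner B at -6.1 eV at B3LYP-D3(BJ)/def2-SVP and the LUMO of partner B at 1.0 eV at B3LYP-D3(BJ)/def2-SVP. Across the two partners, the gap from the HOMO of partner A to the LUMO of partner B at B3LYP-D3(BJ)/def2-SVP, 8.3 eV, is larger than the gap from the HOMO of partner B to the LUMO of partner A at B3LYP-D3(BJ)/def2-SVP, 5.7 eV.

For the energies, the level is ωB97M-V/def2-TZVP//B3LYP-D3(BJ)/def2-SVP in the gas phase and the energies are given in electronic energy, unless something else is named; a barrier is counted from the separated molecules. Set against each other, the two sides of the reaction show a reaction energy of -10.4 kcal/mol in electronic energy between the separate, relaxed molecules of the two sides at ωB97M-V/def2-TZVP//B3LYP-D3(BJ)/def2-SVP in the gas phase. The path runs in one stage. The climb along this path comes out as a 93.7 kcal/mol barrier in electronic energy above the separated molecules at ωB97M-V/def2-TZVP//B3LYP-D3(BJ)/def2-SVP in the gas phase. The blind forecast of 50.0 kcal/mol for the barrier in electronic energy above the separated molecules at ωB97M-V/def2-TZVP//B3LYP-D3(BJ)/def2-SVP in the gas phase came out 43.7 kcal/mol too low.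

The geometry of the saddle point comes next, with the two carbon-oxygen bonds taken one at a time. For the bond that leaves C1, the calculation places O5-C1 at 1.35 Å at the reactant end of the path and O5-C1 at 1.73 Å at the transition state. The forecast of 1.85 Å for O5-C1 came out 0.12 Å too long, which counts as a hit. For the bond that arrives at C9, the optimised path holds O5-C9 at 1.34 Å at the product end of the path and O5-C9 at 1.60 Å at the transition state. The forecast of 1.90 Å for O5-C9 came out 0.30 Å too long. Around H9, the path shows H9-C9 at 1.10 Å at the reactant end of the path and H9-C9 at 1.32 Å at the transition state. The bond that H9 makes to C1 appears with H9-C1 at 1.43 Å and H9-C1 at 1.10 Å at the product end of the path.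

Bond orders carry the same question further, and for them the charges are IAO charges and the bond orders are of Wiberg's kind, in the IAO basis, at B3LYP-D3(BJ)/def2-SVP. For the pair that forms, the bond order of H9-C1 at the transition state, 0.37, is smaller than that of O5-C9, 0.66. For the pair that breaks, the bond order of H9-C9 at the transition state, 0.49, and that of O5-C1, 0.53, are about the same. How far has each bond come on its way from one side of the reaction to the other? Among the bonds that form, H9-C1 has covered 40% of the way to its product bond order at the transition state, and O5-C9 has covered 59% of the way to its product bond order. Among the bonds that break, H9-C9 has covered 47% of the way to its product bond order, and O5-C1 has covered 51% of the way to its product bond order. On average the four forming and breaking bonds stand at 49% of their change in bond order, and the step has a synchronicity of 0.92 at the transition state. Concerning the place of this structure on the path, the blind forecast that the transition state would be central holds: the saddle point is central.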